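`C[C:7](C)=[S+:8][O-:5].Fc1cccc([C:9]#[CH:6])c1`

The ring in which the bonds change has five atoms, C7, S8, O5, C6 and C9, and it stands in the reaction `C[C:7](C)=[S+:8][O-:5].Fc1cccc([C:9]#[CH:6])c1>>C[C:7]1(C)[S:8][O:5][CH:6]=[C:9]1c1cccc(F)c1`. The step drawn here, read from left to right, is a 1,3-dipolar cycloaddition of a sulfine (a thiocarbonyl oxide) to an alkyne. In the drawing, C7 carries two methyl groups and is doubly bonded to S8, which bears a formal positive charge, while O5 bears a formal negative charge. On the other partner, C9 carries the fluorophenyl ring and C6 is the terminal carbon of the triple bond. Two bonds form: C7-C9 closes one side of the ring and O5-C6 closes the other. In the same step C7-S8 drops to a single bond, and the triple bond C9-C6 becomes a double bond.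

How high is the saddle point between these structures? What becomes of that number when the kind of energy changes, and what becomes of it when the same structures are evaluated at other levels?

A number needs its convention: here the level is ωB97M-V/def2-TZVP//B3LYP-D3(BJ)/def2-SVP in the gas phase, energies are told in electronic energy and a barrier is measured from the separated molecules, save where something else is named. On that footing the calculation gives a barrier of 23.2 kcal/mol above the separated molecules, in electronic energy at ωB97M-V/def2-TZVP//B3LYP-D3(BJ)/def2-SVP in the gas phase. The next kind of energy brings in the vibrations, with a barrier of 24.2 kcal/mol above the separated molecules, in electronic energy with zero-point energy at ωB97M-V/def2-TZVP//B3LYP-D3(BJ)/def2-SVP in the gas phase. Enthalpy comes next, as a barrier of 23.6 kcal/mol above the separated molecules, in enthalpy at ωB97M-V/def2-TZVP//B3LYP-D3(BJ)/def2-SVP in the gas phase.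

The free energy of activation is the difference in Gibbs free energy between the saddle point and the starting molecules, the quantity that enters a rate expression. For this step the harmonic treatment yields a barrier of 37.4 kcal/mol above the separated molecules, in free energy (harmonic, 1 atm) at ωB97M-V/def2-TZVP//B3LYP-D3(BJ)/def2-SVP in the gas phase. The same comparison exists at the level of the geometry: at B3LYP-D3(BJ)/def2-SVP in the gas phase, free energy (harmonic, 1 atm) in place of electronic energy raises the barrier, counted from the separated molecules, by 14.2 kcal/mol. Two choices remain inside the free energy, the low modes and the standard state. Treating the low modes after Grimme gives a barrier of 38.3 kcal/mol above the separated molecules, in free energy (low modes after Grimme, 1 atm) at ωB97M-V/def2-TZVP//B3LYP-D3(BJ)/def2-SVP in the gas phase. Keeping the harmonic modes and changing the standard state gives a barrier of 35.5 kcal/mol above the separated molecules, in free energy (harmonic, 1 M) at ωB97M-V/def2-TZVP//B3LYP-D3(BJ)/def2-SVP in the gas phase. With both choices applied, the calculation arrives at a barrier of 36.4 kcal/mol above the separated molecules, in free energy (low modes after Grimme, 1 M) at ωB97M-V/def2-TZVP//B3LYP-D3(BJ)/def2-SVP in the gas phase.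

What do other levels give for the same saddle point? Taken in turn, level after level on the same structures (the saddle point and the minima on both sides, from B3LYP-D3(BJ)/def2-SVP), the barrier in electronic energy above the separated molecules in the gas phase reads 12.0 kcal/mol at B3LYP-D3(BJ)/def2-SVP, 11.3 kcal/mol at PBE0-D3(BJ)/def2-SVP, 25.6 kcal/mol at ωB97X-D/def2-TZVP and 23.2 kcal/mol at ωB97M-V/def2-TZVP. Set against the level of the geometry, from B3LYP-D3(BJ)/def2-SVP to PBE0-D3(BJ)/def2-SVP//B3LYP-D3(BJ)/def2-SVP the barrier, counted from the separated molecules, moves by 0.7 kcal/mol: the two values count as about the same; both barriers are in electronic energy in the gas phase. In the same comparison, from B3LYP-D3(BJ)/def2-SVP to ωB97X-D/def2-TZVP//B3LYP-D3(BJ)/def2-SVP the barrier, counted from the separated molecules, rises by 13.6 kcal/mol; both barriers are in electronic energy in the gas phase.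

The path ends in the five-membered ring `CC1(C)SOC=C1c1cccc(F)c1`. One value is a reaction energy of -48.0 kcal/mol between the minima at the two ends of the path, in electronic energy at B3LYP-D3(BJ)/def2-SVP in the gas phase. The other is a reaction energy of -39.0 kcal/mol between the minima at the two ends of the path, in electronic energy at ωB97M-V/def2-TZVP//B3LYP-D3(BJ)/def2-SVP in the gas phase.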